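I start from what is drawn. The hydrogen member is `C[CH:5]1[O:1][CH2:3][NH:9]1`, a ring of four atoms: O1, C3, N9, C5. C5 carries a methyl group. C3 sits between O1 and N9. The amino member, `C[CH:5]1[O:1][CH:3](N)[NH:9]1`, differs at one place only: C3 carries an amino group where the other ring has a hydrogen. The ring comes apart into two pieces. C3-O1 breaks and C5-N9 breaks. C5-O1 rises to a double bond, and C3-N9 rises to a double bond. The varied group therefore stands directly on an atom that gives up a bond.

What would one say from the structures alone? The forecaster reasoned that C3 would take on positive character as its bond to oxygen stretches. It reasoned that the lone pair of the amino nitrogen would feed into that carbon and steady it. The forecaster mistakenly thought that the bare methylene carbon of the other ring would have to carry this character unaided, though the lone pair of N9 can feed into C3 in both rings. It therefore expected the amino member to have the clearly lower barrier.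

Now I need energies, and a convention: what follows is electronic energy at ωB97M-V/def2-TZVP on geometries from B3LYP-D3(BJ)/def2-SVP in the gas phase wherever nothing else is named, with each barrier counted from the minimum at the reactant end of the path. On which ring opens over which barrier, the blind forecast that the amino member would have the lower barrier holds: the barrier in electronic energy above the minimum at the reactant end of the path at ωB97M-V/def2-TZVP//B3LYP-D3(BJ)/def2-SVP in the gas phase for the amino member, 36.2 kcal/mol, is lower than that for the hydrogen member, 45.8 kcal/mol. The difference itself comes next: the barrier in electronic energy above the minimum at the reactant end of the path at ωB97M-V/def2-TZVP//B3LYP-D3(BJ)/def2-SVP in the gas phase of the amino member lies 9.6 kcal/mol below that of the hydrogen member. As to its size, the blind forecast of 6.0 kcal/mol for the gap by which the amino member would lie below the other, both barriers taken in electronic energy above the minimum at the reactant end of the path at ωB97M-V/def2-TZVP//B3LYP-D3(BJ)/def2-SVP in the gas phase, came out 3.6 kcal/mol too small.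

I move on to the two transition states. One note on terms: by bond order is meant the Wiberg bond order in the IAO basis, by charge the IAO charge, at B3LYP-D3(BJ)/def2-SVP. The amino group stands on C3. I ask about C3-O1 at once. In the optimised structures, C3-O1 at the transition state of the hydrogen member, 2.07 Å, is shorter than that bond at the transition state of the amino member, 2.12 Å. Then the other breaking bond: C5-N9 at the transition state of the amino member, 1.54 Å, is longer than that bond at the transition state of the hydrogen member, 1.50 Å. Within each member I check the two bonds against each other. C3-O1 is further along than C5-N9 at the transition state of the hydrogen member. Likewise, at the transition state of the amino member, C5-N9 is less advanced than C3-O1. Where along the path do the saddle points sit? The transition state of the hydrogen member is early, and the transition state of the amino member is central.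

Charges next, atom by atom around the ring. On the substituted carbon, the charge on C3 at the transition state of the amino member, 0.25 e, is more positive than that at the transition state of the hydrogen member, 0.01 e. On the departing oxygen, the charge on O1 at the transition state of the amino member, -0.69 e, is more negative than that at the transition state of the hydrogen member, -0.62 e. At the methyl-bearing carbon, the charge on C5 at the transition state of the hydrogen member, 0.25 e, and that at the transition state of the amino member, 0.25 e, are about the same.

I also note where each step ends: the reaction energy in electronic energy between the minima at the two ends of the path at ωB97M-V/def2-TZVP//B3LYP-D3(BJ)/def2-SVP in the gas phase for the hydrogen member, -1.7 kcal/mol, is higher than that for the amino member, -6.5 kcal/mol.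

One ring atom is left. Which charge on N9 goes with which barrier?

In this pair the lower barrier in electronic energy above the minimum at the reactant end of the path at ωB97M-V/def2-TZVP//B3LYP-D3(BJ)/def2-SVP in the gas phase goes with the more negative charge on N9 at the transition state.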